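`CC(C)/[CH:9]=[S+:7]/[O-:2].FC(F)(F)[C:8]#[CH:3]>>CC(C)[C@H:9]1[S:7][O:2][CH:3]=[C:8]1C(F)(F)F`

`Fc1cc(F)cc(/[CH:9]=[S+:7]/[O-:2])c1.FC(F)(F)[C:8]#[CH:3]>>Fc1cc(F)cc([C@H:9]2[S:7][O:2][CH:3]=[C:8]2C(F)(F)F)c1`

The two reactions shown share their class: either one, taken from left to right as drawn, is a 1,3-dipolar cycloaddition of a sulfine (a thiocarbonyl oxide) to an alkyne.

The single change between the two structures is the group on C9: an isopropyl group in the isopropyl member, a 3,5-difluorophenyl ring in the 3,5-difluorophenyl member. On the left-hand side of each reaction stand two separate molecules. One is the sulfine, with a double bond between C9 and S7, a formal plus charge on S7, and a formal minus charge on O2, which is singly bonded to S7. The other is the same alkyne in both members, with a triple bond between C8 and C3, the trifluoromethyl group on C8 and a hydrogen on C3. On the right-hand side stands one molecule, neutral as drawn: a five-membered ring running from C9 through S7, O2, C3 and C8 back to C9. Two bonds form in both members: C9-C8 and O2-C3. C9-S7 drops to a single bond. C8-C3 drops to a double bond. No bond is drawn as broken outright: every pair of atoms joined on the left-hand side is still joined on the right-hand side. The changed group sits directly on C9, one of the atoms whose bonds change. On the left-hand side it is attached to the doubly bonded carbon of the sulfine, and on the right-hand side to the ring carbon that carries the new C9-C8 bond.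

A reaction energy is, for both members, the difference between the separate, relaxed molecules of the two sides, left-hand side subtracted from right-hand side; the same structures, optimised at B3LYP-D3(BJ)/def2-SVP, are used for both kinds of energy, and the harmonic frequencies come from that level; lower means more negative or less positive, and a lower member is named only where the two differ by more than 1.0 kcal/mol; the reaction energies compared come from the single level B3LYP-D3(BJ)/def2-SVP, for the gas phase; in the zero-point-corrected energy each molecule's electronic energy is raised by the zero-point energy of its harmonic vibrations.

For the reaction energy in electronic energy the calculation returns -75.5 kcal/mol for the isopropyl member and -70.6 kcal/mol for the 3,5-difluorophenyl member: a difference of 4.9 kcal/mol, and the isopropyl member lies lower.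

In the zero-point-corrected energy, -70.8 kcal/mol is computed as the reaction energy of the isopropyl member, -66.2 kcal/mol as that of the 3,5-difluorophenyl member; the difference comes to 4.6 kcal/mol, and the lower value belongs to the isopropyl member.

The difference, the 3,5-difluorophenyl member's reaction energy less the isopropyl member's, is itself a reaction energy: that of a formal exchange, the 3,5-difluorophenyl member's reaction run forwards and the isopropyl member's run backwards.

From electronic energy to the zero-point-corrected energy, +4.7 kcal/mol is the shift of the isopropyl member's reaction energy and +4.4 kcal/mol that of the 3,5-difluorophenyl member's; the difference between the two changes by 0.3 kcal/mol, from +4.9 kcal/mol to +4.6 kcal/mol.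

From 461 reactions of this class 566 pairs were formed and counted: 0.2 kcal/mol is the median size of a difference's change, 4.3 kcal/mol that of a reaction energy's shift; in eight pairs out of ten the change is 0.3 kcal/mol or less; a lower member is named in electronic energy in 435 pairs; in the zero-point-corrected energy that member stays lower in 422, gives way in none, and the call is too close in 13; this pair was itself counted.

For one more pair from the class, take the difference as it stands in electronic energy and use that value in the zero-point-corrected energy: eight pairs out of ten stay within 0.3 kcal/mol; of the 435 ranked pairs the ranking survives in 422; the 0.2 kcal/mol of a difference compares with 4.3 kcal/mol for a reaction energy on its own: at least double; agreement between the two settings is counted; the accuracy of the harmonic treatment is a separate matter.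

For this pair the rule is off by 0.3 kcal/mol, a miss within the 0.3 kcal/mol that covers eight pairs in ten; in electronic energy as in the zero-point-corrected energy, the lower reaction energy belongs to the isopropyl member.

How often such an estimate holds was counted on some computed cases of the class; for further cases it may hold less often.

Oxidised sulfur needs a larger basis than def2-SVP. The electronic reaction energies are better taken from ωB97M-V/def2-TZVP, which on the same geometries gives -61.2 kcal/mol for the isopropyl member and -59.9 kcal/mol for the 3,5-difluorophenyl member. With zero-point energy, by the same corrections as above, they become -56.5 kcal/mol for the isopropyl member and -55.5 kcal/mol for the 3,5-difluorophenyl member, so there the two reaction energies are too close to rank.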